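Start with the bonds, class: in `C1CC1[C:8]#[CH:2].C[B:9](C)[Cl:3]>>C[B:9](C)/[C:8](C1CC1)=[CH:2]\[Cl:3]`, C8-B9 and C2-Cl3 form and B9-Cl3 breaks. What do you see on each side? On the left, C8-C2 is drawn triple, C8 carries the three-membered ring, and B9 carries two methyl groups and Cl3. On the right, C8-C2 is drawn double, B9 sits on C8 with its two methyl groups, and Cl3 sits on C2. As drawn, from left to right, this step is a haloboration of an alkyne, boron and the halogen adding to one side over four centres.

Now, how high is the barrier of this step? You will meet several correct answers for one and the same saddle point. Which kind of energy do you quote? From which starting point do you count?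

For what comes next, unless the sentence names something else, read every energy as electronic energy at ωB97M-V/def2-TZVP on geometries from B3LYP-D3(BJ)/def2-SVP in the gas phase and every barrier as measured from the separated molecules. On that footing the calculation gives a 19.7 kcal/mol barrier in electronic energy above the separated molecules at ωB97M-V/def2-TZVP//B3LYP-D3(BJ)/def2-SVP in the gas phase.

What happens as you leave the bare electronic energy? The next kind brings in the zero-point energy, and there the saddle point stands at a 21.0 kcal/mol barrier in electronic energy with zero-point energy above the separated molecules at ωB97M-V/def2-TZVP//B3LYP-D3(BJ)/def2-SVP in the gas phase. Enthalpy comes next, with a 20.3 kcal/mol barrier in enthalpy above the separated molecules at ωB97M-V/def2-TZVP//B3LYP-D3(BJ)/def2-SVP in the gas phase. Turn to free energy and you reach a 33.3 kcal/mol barrier in free energy (harmonic, 1 atm) above the separated molecules at ωB97M-V/def2-TZVP//B3LYP-D3(BJ)/def2-SVP in the gas phase.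

What about the soft vibrations? The treatment of low modes after Grimme gives each vibration an entropy between that of a harmonic oscillator and that of a free rotor, closer to the rotor the softer the vibration, while zero-point energy and enthalpy stay harmonic. With that treatment you read a 33.8 kcal/mol barrier in free energy (low modes after Grimme, 1 atm) above the separated molecules at ωB97M-V/def2-TZVP//B3LYP-D3(BJ)/def2-SVP in the gas phase.

The standard state is the next thing you can change. The harmonic treatment then comes to a 31.4 kcal/mol barrier in free energy (harmonic, 1 M) above the separated molecules at ωB97M-V/def2-TZVP//B3LYP-D3(BJ)/def2-SVP in the gas phase. Grimme's treatment of the low modes comes to a 31.9 kcal/mol barrier in free energy (low modes after Grimme, 1 M) above the separated molecules at ωB97M-V/def2-TZVP//B3LYP-D3(BJ)/def2-SVP in the gas phase.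

Now the starting point. Where else can the count begin? From a second zero the calculation arrives at a 23.9 kcal/mol barrier in electronic energy above the complex of the two partners at ωB97M-V/def2-TZVP//B3LYP-D3(BJ)/def2-SVP in the gas phase. For the free energy with Grimme's low modes, the same zero carries a 26.5 kcal/mol barrier in free energy (low modes after Grimme, 1 atm) above the complex of the two partners at ωB97M-V/def2-TZVP//B3LYP-D3(BJ)/def2-SVP in the gas phase.

How far apart do the two zeros lie? Counted from the complex of the two partners the barrier in electronic energy at B3LYP-D3(BJ)/def2-SVP in the gas phase is 5.2 kcal/mol higher than counted from the separated molecules. One caution: in a basis of this size each partner borrows the other's basis functions once the two are close, which lowers the complex and the transition state by a few kcal/mol against the separated molecules (basis-set superposition).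

Where does the step lead? The path has a -4.7 kcal/mol reaction energy in electronic energy between the minima at the two ends of the path at ωB97M-V/def2-TZVP//B3LYP-D3(BJ)/def2-SVP in the gas phase. The step shows a -6.5 kcal/mol reaction energy in electronic energy between the minima at the two ends of the path at B3LYP-D3(BJ)/def2-SVP in the gas phase.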